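Which groups sit on the reacting atoms in `C[C:8](C)=[O+:4][O-:3].COc1cccc([SH:6])c1>>COc1cccc([S:6][C:8](C)(C)[O:4][OH:3])c1`? On the left, C8 carries two methyl groups and a double bond to O4. O4 bears a formal positive charge and is joined to O3, a terminal oxygen with a formal negative charge. The second molecule is a benzene ring: S6 stands directly on one ring carbon and carries H6, and a methoxy group stands meta to it, with one ring carbon between the two substituted positions.

The step drawn here, read from left to right, is an addition of the S-H bond of a single thiol molecule across a carbonyl oxide, computed in the gas phase.

Which bonds are new on the product side? C8-S6 forms, joining the sulfur of the thiol to the carbon that bears the two methyl groups. O3-H6 forms as well, and H6 passes from S6 to O3.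

Which bonds are changed or gone? S6-H6 breaks, and C8-O4 drops to a single bond. The two formal charges are absent on the right.

What stands on the product side? Two molecules on the left give one neutral molecule, `COc1cccc([S:6][C:8](C)(C)[O:4][OH:3])c1`. C8 holds four single bonds: to S6, to O4 and to the two methyl groups. O4 is joined to O3, which carries the former H6 as the end of a hydroperoxy group, and S6 links C8 to the aromatic ring.

A reaction energy is the difference between the separate, relaxed molecules of the two sides; one set of geometries, optimised at B3LYP-D3(BJ)/def2-SVP, serves both levels; all energies are electronic energies in the gas phase. From B3LYP/def2-SVP to B3LYP-D3(BJ)/def2-SVP this step's reaction energy goes from -34.4 kcal/mol to -43.1 kcal/mol: a shift of -8.7 kcal/mol. In this class, with 92 steps counted, shifts run from -9.9 kcal/mol to -7.4 kcal/mol in eight cases of ten, with a median of -8.5 kcal/mol; this step, one of those counted, lies inside that span. For a further step of this class, the class's rule gives that step's reaction energy at B3LYP-D3(BJ)/def2-SVP as the one at B3LYP/def2-SVP less 8.5 kcal/mol, usually to within 1.4 kcal/mol (how far that span reaches from its median); the margin tells how well the one level can stand in for the other in this class, not how accurate either is. Applied to this step, the rule turns -34.4 kcal/mol into -42.9 kcal/mol (less 8.5 kcal/mol), against -43.1 kcal/mol at B3LYP-D3(BJ)/def2-SVP, 0.2 kcal/mol away, inside the margin; without the median shift the two values lie 8.7 kcal/mol apart.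

How often such an estimate holds was counted on some computed cases of the class; for further cases it may hold less often.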